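I start with what is drawn. The nitrile `C[C:1]#[N:5]` has a methyl group on C1, and C1 is triply bonded to N5. The amine `CC[CH:3](C)[NH2:9]` has C3 bearing a methyl group, an ethyl group, the hydrogen H3 and the amino nitrogen N9. N9 carries H9 and one further hydrogen that stays where it is.

Now the bookkeeping. C1-H3 forms. N5-H9 forms. C3-H3 breaks. N9-H9 breaks. C3-N9 rises to a double bond. C1-N5 drops from a triple to a double bond. The products are two imines, `[H]/[N:5]=[CH:1]/C` and `[H]/[N:9]=[C:3](/C)CC`. I count the reacting atoms: C3, H3, C1, N5, H9, N9. They form a ring of six atoms at the transition state.

What would somebody say who sees only this? The forecaster reasoned that a neutral pair closing such a ring could pass through a single transition state with no charged intermediate. It thought that H3 would leave like a hydride and land on the nitrile carbon. It reasoned that H9 would move as a proton to a nitrogen that should be a poor base. The forecaster expected the motion of H3 to run in front, with C1-H3 changing before C3-H3. The forecaster argued that the lone pair on N9 could support a developing positive charge on C3 only with H9 still attached (a mistake, since losing that proton makes N9 a stronger donor), and inferred that the two transfers should stay coupled in one stage. It judged that the reaction should be close to thermoneutral, so the transition state should lie in the middle of the path. The forecaster thought that a triple bond would be a reluctant taker of hydrogen, so the climb was expected to be high.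

Now I walk the path. I fix my conventions: the level is B3LYP-D3(BJ)/def2-SVP in the gas phase and the energies are given in electronic energy, unless something else is named; a barrier is counted from the complex of the two partners. Also, bond orders are Wiberg bond orders in the IAO basis.

I look at both hydrogens where each sits between its two heavy atoms. In the calculation, at 51% of the stretch of the path in which the bonds change the electronic energy at B3LYP-D3(BJ)/def2-SVP in the gas phase is 36.2 kcal/mol above the complex of the two partners, with C1-H3 at 1.34 Å (bond order 0.48), N5-H9 at 1.52 Å (0.24), C3-H3 at 1.46 Å (0.42), N9-H9 at 1.11 Å (0.67).

Where is the top? The transition state comes at 56% of the stretch of the path in which the bonds change. On its position: the blind forecast that the transition state would be central holds: judged by how far the bond changes have come, the transition state is central.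

How high is it? The path's own top stands as a 37.0 kcal/mol barrier in electronic energy above the complex of the two partners at B3LYP-D3(BJ)/def2-SVP in the gas phase. A single-point energy on the same geometry yields a 48.4 kcal/mol barrier in electronic energy above the complex of the two partners at ωB97M-V/def2-TZVP//B3LYP-D3(BJ)/def2-SVP in the gas phase. For the height, the blind forecast of 42.0 kcal/mol for the barrier in electronic energy above the complex of the two partners at B3LYP-D3(BJ)/def2-SVP in the gas phase lies 5.0 kcal/mol over the calculated value.

Next I check the sequence of the two bonds to H3. The blind forecast that C1-H3 would change before C3-H3 along the path stays open: the calculation does not settle it.

I go on to the product end and look at the same four distances. Computed there, at 98% of the stretch of the path in which the bonds change the electronic energy at B3LYP-D3(BJ)/def2-SVP in the gas phase is 18.4 kcal/mol above the complex of the two partners, with C1-H3 at 1.12 Å (bond order 0.87), N5-H9 at 1.06 Å (0.80), C3-H3 at 1.91 Å (0.05), N9-H9 at 1.73 Å (0.12).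

One question is left, the shape of the path. The blind forecast that the path would run in one stage holds: the path has a single stage.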